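`O=[C:9]=[CH:3]Cl.COCC[CH:5]=[O:6]>>COCC[C@@H:5]1[C@@H:3](Cl)[C:9](=O)[O:6]1`

`O=[C:9]=[CH:3]Cl.COC(=O)OC[CH:5]=[O:6]>>COC(=O)OC[C@H:5]1[C@H:3](Cl)[C:9](=O)[O:6]1`

One class holds both reactions shown: taken from left to right as drawn, either one is a [2+2] cycloaddition of a ketene with a carbonyl compound to a beta-lactone.

The single change between the two reactions is one group: the methoxymethyl member carries a methoxymethyl group where the methoxycarbonyloxy member carries a methoxycarbonyloxy group. On the left-hand side of each reaction stand two molecules: a ketene with chlorine on C3 and with C9 as its carbonyl carbon, and an aldehyde whose carbonyl consists of C5 and O6. On the right-hand side stands one molecule, a beta-lactone. Its ring has four atoms. Two new bonds close this ring, the same two in both members: C3-C5 forms between the chlorine-bearing ketene carbon and the aldehyde carbon, and C9-O6 forms between the ketene carbonyl carbon and the aldehyde oxygen. Two bonds drawn double on the left-hand side are single on the right-hand side: C3-C9 drops to a single bond, and C5-O6 drops to a single bond. In the aldehyde of each member, the changed group is bonded to a methylene carbon, and that methylene carbon is bonded to C5. One atom thus separates the group from C5. In the beta-lactone, the same methylene carbon links the group to ring atom C5.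

A reaction energy is, for both members, the difference between the separate, relaxed molecules of the two sides, left-hand side subtracted from right-hand side; reaction energies are ranked with their signs, the more negative being the lower, and not ranked at 1.0 kcal/mol or less apart; the same structures, those optimised in the gas phase, are used in both media; the four reaction energies are electronic energies, computed at B3LYP-D3(BJ)/def2-SVP. The methoxymethyl member has a reaction energy of -40.3 kcal/mol in the gas phase, the methoxycarbonyloxy member one of -39.3 kcal/mol; the two differ by 1.0 kcal/mol: too close to call. In a conductor-like polarizable continuum model of acetonitrile, -39.7 kcal/mol is computed as the reaction energy of the methoxymethyl member, -37.6 kcal/mol as that of the methoxycarbonyloxy member, so that the methoxymethyl member lies 2.1 kcal/mol lower. On paper, the methoxycarbonyloxy member's reaction forwards and the methoxymethyl member's backwards add up to an exchange, whose energy is the methoxycarbonyloxy member's reaction energy less the methoxymethyl member's. The step from the gas phase to the conductor-like model of acetonitrile changes the reaction energy of the methoxymethyl member by +0.6 kcal/mol and that of the methoxycarbonyloxy member by +1.7 kcal/mol; the difference reads +1.0 kcal/mol in the gas phase and +2.1 kcal/mol in the conductor-like model of acetonitrile and so changes by 1.1 kcal/mol. For 461 pairs from 357 reactions of the class, 0.3 kcal/mol is the median size of a difference's change, 0.5 kcal/mol that of a reaction energy's shift; in eight pairs out of ten the change is 0.8 kcal/mol or less; a lower member can be named in the gas phase in 393 pairs: in the conductor-like model of acetonitrile the same member is lower in 383, the other in none, and the call is too close in 10; this pair was itself counted. In the case of one more pair from this class, take the difference in the conductor-like model of acetonitrile to be its value in the gas phase: within 0.8 kcal/mol of that value eight times out of ten; of the 393 ranked pairs the ranking survives in 383; for a single reaction energy the median shift is 0.5 kcal/mol, above the difference's 0.3 kcal/mol yet under two times that; the 0.8 kcal/mol reflects how the differences scatter, not how accurate the continuum model is. This pair: a change of 1.1 kcal/mol in the difference, outside the 0.8 kcal/mol that covers eight pairs in ten; no ranking can be given in the gas phase; in the conductor-like model of acetonitrile the methoxymethyl member is the lower.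

How often such an estimate holds was counted on some computed cases of the class; for further cases it may hold less often.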